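What does the transition state of the following step look like, and what does it cost: `C(/c1ccc(c(c1)O)O)=C\C(=O)O[C@H]1CC[C@H:5]([C@@H:9]1O)[O:7][C:3](C)=[O:1]>>[C:3]([OH:1])(C)=[O:7].C(=C\c1cc(O)c(cc1)O)/C(=O)O[C@@H]1[C:9](=[CH:5]CC1)O`? As drawn, the step is a loss of acetic acid from an acetate. The reactant is built on a five-membered carbon ring. Its acetate group is attached through O7 to the ring carbon C5, and O1 is the carbonyl oxygen on C3. The neighbouring ring atom C9 carries a hydroxyl group and H9. The ring carbon on the other side of C9 bears a second ester group, whose acid part holds a dihydroxyphenyl ring on a carbon-carbon double bond. Two of the drawn bonds break, O7-C5 and C9-H9, and one forms, O1-H9. Comparing the two sides, C3-O1 becomes single, C3-O7 rises to a double bond, and C5-C9 becomes double. In the product ring, the hydroxyl group stands on the double-bonded C9. H9 is bonded to C9 in the reactant and to O1 in the product.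

Where does H9 stand between these two atoms at the transition state, and how far is O7 from C5 there? The optimised reactant has an O7-C5 separation of 1.45 Å at the reactant end and C9-H9 at 1.09 Å at the reactant end. Against these stand lengths of 1.35 Å for O1-H9 and 2.03 Å for O7-C5 and 1.30 Å for C9-H9 at the transition state. Acetic acid has an O1-H9 length of 0.98 Å at the path's end.

To put a measure on each bond, note that Wiberg bond orders were taken from GFN2-xTB. What orders go with these lengths? For the three bonds that form or break, the computation finds a bond order of 0.33 for O1-H9 in the transition structure, a bond order of 0.30 for O7-C5 and a bond order of 0.47 for C9-H9. Three bonds whose drawn order changes carry a bond order of 1.42 for C3-O1, a bond order of 1.48 for C3-O7 and a bond order of 1.31 for C5-C9.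

What does this structure cost? Both energies and geometries were produced by OrbMol v2, which is a neural network potential. The potential approximates ωB97M-V with def2-TZVPD. Each electronic energy holds a correction from a small network taught on similar steps at the potential's target DFT level. For the energies, values are gas-phase electronic energy, counted from the path's first minimum. The step has an activation barrier of 50.2 kcal/mol. And the products? Their side comes with a 0.2 kcal/mol reaction energy, from one end of the path to the other, the products staying together as one complex. A single starting conformer stands behind the barrier. Zero-point energy is left out of the electronic energies, and a hydrogen moves in this step.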